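What happens when this diazo compound reacts with this alkyne, and how high is the barrier?

In `C[Si](C)(C)[CH:9]=[N+:6]=[N-:8].N#C[C:1]#[C:3]C#N>>C[Si](C)(C)[C@H:9]1[N:6]=[N:8][C:3](C#N)=[C:1]1C#N`, two bonds have to be made, C9-C1 and N8-C3. As drawn, from left to right, this step is a 1,3-dipolar cycloaddition of a diazo compound to an alkyne.

Start with the left-hand molecule, `C[Si](C)(C)[CH:9]=[N+:6]=[N-:8]`, which is trimethylsilyldiazomethane. Its reacting chain has three atoms, in the order C9, N6, N8. C9 carries one hydrogen and the trimethylsilyl group, and a double bond joins it to N6. N6 carries a formal positive charge, and a second double bond joins it to the end atom N8, which carries a formal negative charge.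

The partner, `N#C[C:1]#[C:3]C#N`, is dicyanoacetylene. A triple bond joins C1 and C3, and each of these two carbons bears one cyano group. The labels C1 and C3 tell apart two ends that carry the same group.

Now the changes. The new bond C9-C1 joins the carbon end of the chain to one alkyne carbon, and the new bond N8-C3 joins the nitrogen end to the other. C9-N6 drops to a single bond. C1-C3 drops to a double bond. N6-N8 is drawn as a double bond on both sides of the arrow. The formal charges on N6 and N8 are absent from the drawn product.

What is new in the product is a ring of five atoms, C9, N6, N8, C3 and C1. C9 still bears its hydrogen and the trimethylsilyl group and is now a stereocentre, drawn in one configuration. C1 and C3 each still bear a cyano group, and the two nitrogens bear no substituent.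

In this class two molecules meet at the saddle point; level, geometries and harmonic frequencies: B3LYP-D3(BJ)/def2-SVP; ideal gases, 298.15 K, 1 atm each; barriers count from the separated molecules. From electronic to Gibbs free energy a barrier adds three changes: zero-point energy, thermal enthalpy, and entropy times minus the temperature. A correction of +12.3 kcal/mol leads from 3.4 kcal/mol in electronic energy to 15.7 kcal/mol in free energy. Two molecules become one unit at the saddle point, so free motion turns into vibration: the entropy term alone comes to +11.9 kcal/mol. Over 227 counted reactions of the class: a median of +12.8 kcal/mol, +11.6 kcal/mol to +14.4 kcal/mol for four in five; here it lies inside that range. A margin of 1.6 kcal/mol around the electronic barrier plus 12.8 kcal/mol took in at least four in five of these reactions: keep it for a further reaction. Here: 16.2 kcal/mol by the sum, 15.7 kcal/mol by the calculation: 0.5 kcal/mol apart, inside the margin.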